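Start with the groups that sit on the reacting atoms. On the left you have two partners. One is `O=C[C:8]#[N+:5][S-:2]`: C8 carries an aldehyde group and a triple bond to N5, N5 carries the formal positive charge and a bond to S2, and S2 carries the formal negative charge. The other is `COC(=O)[C:9]#[C:6]c1ccccc1`: C9 carries the methyl ester group, C6 carries the phenyl ring, and a triple bond joins C9 and C6. On the right you have `COC(=O)[c:9]1[s:2][n:5][c:8](C=O)[c:6]1-c1ccccc1`. Read that ring atom by atom and you go round from S2 to N5, from N5 to C8, from C8 to C6, from C6 to C9, and from C9 back to S2. The aldehyde group is still on C8, the ester group is still on C9, and the phenyl ring is still on C6.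

Can you name the new bonds? Compare the two sides and you find C8-C6 and S2-C9, two bonds that form. And the old triple bonds? C8-N5 and C6-C9 are triple bonds on the left and stand in the ring on the right.

As drawn, from left to right, this step is a 1,3-dipolar cycloaddition of a nitrile sulfide to an alkyne.

Now fix the terms of the numbers you are about to meet. The level is B3LYP-D3(BJ)/def2-SVP in the gas phase and the energies are given in electronic energy, unless something else is named; a barrier is counted from the complex of the two partners. The charges are IAO charges and the bond orders are of Wiberg's kind, in the IAO basis.

Follow the path from the reactant end. Where does the transition state lie? The transition state comes at 28% of the stretch of the path in which the bonds change, and judged by how far the bond changes have come, the transition state is early. Keep your eye on C8-C6 and S2-C9: at 28% of the stretch of the path in which the bonds change the electronic energy at B3LYP-D3(BJ)/def2-SVP in the gas phase is 14.5 kcal/mol above the complex of the two partners, with C8-C6 at 2.46 Å (bond order 0.19), S2-C9 at 2.57 Å (0.23).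

How high is the climb? This step has a 14.5 kcal/mol barrier in electronic energy above the complex of the two partners at B3LYP-D3(BJ)/def2-SVP in the gas phase. Beside it stands a 16.0 kcal/mol barrier in electronic energy above the complex of the two partners at ωB97M-V/def2-TZVP//B3LYP-D3(BJ)/def2-SVP in the gas phase.

Do S2-C9 and C8-C6 change together or one after the other? At the transition state, S2-C9 and C8-C6 are about equally far along.

And how many stages does the path have? The path runs in one stage.

Go on along the stretch and read C8-C6 and S2-C9 again: at 74% of the stretch of the path in which the bonds change the electronic energy at B3LYP-D3(BJ)/def2-SVP in the gas phase is 21.0 kcal/mol below the complex of the two partners, with C8-C6 at 1.76 Å (bond order 0.89), S2-C9 at 2.16 Å (0.85).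

At 74% of that stretch the path is not yet at its end: the energy there lies 53.8 kcal/mol above the minimum at the product end of the path. The calculation gives a -74.8 kcal/mol reaction energy in electronic energy between the minima at the two ends of the path at B3LYP-D3(BJ)/def2-SVP in the gas phase. B3LYP-D3(BJ)/def2-SVP puts this step's reaction energy too high: on the same geometries ωB97M-V/def2-TZVP gives -85.6 kcal/mol.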